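Problem: for the step `C[C:6](=O)[O:8][CH2:4]CN>>NC[CH:4]=[O:8].C[CH:6]=O`, how high is the barrier, and where between the two sides does the transition state stand? The convention for the answer: barriers are counted from the reactant as the data set optimised it on its own; unless something else is named they are given in electronic energy, in the gas phase, at B3LYP-D3/TZVP. The energies are the RGD1 data set's own, at B3LYP-D3/TZVP; the set assigned the saddle point to this reaction with a trained classifier and reports no path followed from it at a DFT level; bond orders and charges are ours, at B3LYP-D3(BJ)/def2-SVP on the data set's geometries.

Solution. Read the structures as drawn. The reactant `C[C:6](=O)[O:8][CH2:4]CN` is an ester in which O8 joins the acyl carbon C6 and the alkoxy carbon C4, and C4 carries H4. The products are two aldehydes, `NC[CH:4]=[O:8]` and `C[CH:6]=O`. Setting the two sides next to each other gives the list of changes. C4-H4 breaks. C6-H4 forms. C6-O8 breaks. C4-O8 rises to a double bond. The four reacting atoms are H4, C4, O8 and C6, so the transition state holds a ring of four atoms in which the hydrogen sits between two carbons that share the bridging oxygen.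

What should one expect from this picture alone? The forecaster reasoned that a hydrogen shift inside so small a ring would have poor orbital overlap. It reasoned that the ester carbon-oxygen bond would have to be largely broken in the same arrangement. The forecaster thought that neither the methyl group nor the aminomethyl group would stabilise the developing charges much. The forecaster expected some help from the carbonyl oxygen of the acyl group, which it thought could accept electron density as the hydrogen approaches. The forecaster concluded that the barrier would be a high one, of the kind expected for four-centre fragmentations of esters. For the geometry, the forecaster pictured the hydrogen roughly in the middle between its two carbons, and it expected the forming bond to be slightly the longer of the two.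

Now the height of the climb. The calculation gives a 73.5 kcal/mol barrier in electronic energy at B3LYP-D3/TZVP in the gas phase (above the reactant as the data set optimised it on its own). On that number, the blind forecast of 67.0 kcal/mol for the barrier in electronic energy at B3LYP-D3/TZVP in the gas phase (above the reactant as the data set optimised it on its own) came out 6.5 kcal/mol too low. For the balance between the two sides the calculation gives a reaction energy of 27.1 kcal/mol in electronic energy at B3LYP-D3/TZVP in the gas phase (between the molecules of the two sides, each as the data set optimised it on its own). For the back reaction of the two aldehydes it gives a 46.4 kcal/mol reverse barrier in electronic energy at B3LYP-D3/TZVP in the gas phase (above the separate products, each as the data set optimised it on its own).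

Next, where does the hydrogen sit? The calculated saddle point shows lengths of 1.38 Å for C6-H4 and 1.38 Å for C4-H4 and 1.90 Å for C6-O8 at the transition state. For the new bond to the acyl carbon, the forecast of 1.42 Å for C6-H4 came out 0.04 Å too long, which counts as a hit. For the old bond to the alkoxy carbon, the forecast of 1.34 Å for C4-H4 came out 0.04 Å too short, which counts as a hit.

Last, how far has each bond come? A word on terms: by bond order is meant the Wiberg bond order in the IAO basis, by charge the IAO charge, at B3LYP-D3(BJ)/def2-SVP on the data set's geometries. For the two bonds to hydrogen the calculation finds that C6-H4 has made 45% of its change in bond order at the transition state, and C4-H4 has made 55% of its change in bond order. For the ester linkage, C6-O8 has made 66% of its change in bond order. The bond that becomes the new carbonyl group shows a bond order of 1.22 for C4-O8. Within the acyl carbon's two changing bonds, at the transition state, C6-O8 is further along than C6-H4. Over the set, the three forming and breaking bonds have made 56% of their change in bond order on average at the transition state, and the transition state is central.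

In short: a barrier of 73.5 kcal/mol in electronic energy at B3LYP-D3/TZVP in the gas phase (above the reactant as the data set optimised it on its own); a central transition state.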